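The structures of `C[N+:6]([B-:4](F)(F)[CH2:3][C:2](c1ccc(Cl)cc1)=[CH2:8])=[CH2:5]>>C[N:6]([B:4](F)F)[CH2:5][CH2:8][C:2](c1ccc(Cl)cc1)=[CH2:3]` place a methylene end, C5, on N6 through a double bond, and N6 also carries a methyl group and a formal positive charge. Next to N6 stands B4, with two fluorines and a formal negative charge. Its remaining bond goes to C3, a methylene carbon attached to C2. C2 bears a para-chlorophenyl group and a double bond to the terminal methylene carbon C8. Read along the chain, C8, C2, C3, B4, N6 and C5 make a line of six atoms, and its two ends, C8 and C5, are the atoms that must bond. The step drawn here, read from left to right, is a transfer of the allyl group from boron to the imine carbon within the adduct of an allylborane with an imine, over a ring of six, giving an aminoborane.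

The new bond is C8-C5, and C3-B4 breaks in the same step. C2-C3 rises to a double bond, C8-C2 drops to a single bond, and N6-C5 drops to a single bond. In the product, C5 and B4 both stay on N6 through single bonds, the boron has three neighbours, and no formal charges remain. At the saddle point the reacting atoms form a ring of six atoms in the chair shape.

How high is the barrier of this step? From which point is it counted? What becomes of the number when the geometries stay and the level of theory changes, and when a continuum solvent enters? Where does the step end?

Unless something else is named, an energy here is an electronic energy at ωB97M-V/def2-TZVP on geometries from B3LYP-D3(BJ)/def2-SVP in the gas phase and a barrier is counted from the reactant at its lowest located minimum. For this saddle point the calculation gives a barrier of 6.8 kcal/mol in electronic energy above the reactant at its lowest located minimum at ωB97M-V/def2-TZVP//B3LYP-D3(BJ)/def2-SVP in the gas phase. The path itself has a reactant end, and that minimum is a starting point of its own, with a barrier of 6.8 kcal/mol in electronic energy above the minimum at the reactant end of the path at ωB97M-V/def2-TZVP//B3LYP-D3(BJ)/def2-SVP in the gas phase.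

The level of theory comes next. Keeping the structures of the saddle point and of the minima on both sides as B3LYP-D3(BJ)/def2-SVP gave them, the barrier in electronic energy above the reactant at its lowest located minimum in the gas phase is 3.4 kcal/mol at B3LYP-D3(BJ)/def2-SVP, 4.8 kcal/mol at B3LYP-D3(BJ)/def2-TZVP, 4.9 kcal/mol at M06-2X/6-31G(d), 2.5 kcal/mol at PBE0-D3(BJ)/def2-TZVP and 6.8 kcal/mol at ωB97M-V/def2-TZVP. With the functional kept, set against B3LYP-D3(BJ)/def2-SVP, B3LYP-D3(BJ)/def2-TZVP//B3LYP-D3(BJ)/def2-SVP raises the barrier, counted from the reactant at its lowest located minimum, by 1.4 kcal/mol; both barriers are in electronic energy in the gas phase. With another functional and another basis set, set against B3LYP-D3(BJ)/def2-SVP, M06-2X/6-31G(d)//B3LYP-D3(BJ)/def2-SVP raises the barrier, counted from the reactant at its lowest located minimum, by 1.5 kcal/mol; both barriers are in electronic energy in the gas phase. A further functional gives the third comparison, and set against B3LYP-D3(BJ)/def2-SVP, PBE0-D3(BJ)/def2-TZVP//B3LYP-D3(BJ)/def2-SVP moves the barrier, counted from the reactant at its lowest located minimum, by 0.9 kcal/mol: the two values count as about the same; both barriers are in electronic energy in the gas phase.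

Continuum solvents come last, each under two models. For the one solvent, going from the gas phase to a conductor-like polarizable continuum model of acetonitrile at B3LYP-D3(BJ)/def2-SVP, in electronic energy, raises the barrier, counted from the reactant at its lowest located minimum, by 1.7 kcal/mol; likewise, going from the gas phase to the SMD (solvation model based on density) continuum model of acetonitrile at B3LYP-D3(BJ)/def2-SVP, in electronic energy, raises the barrier, counted from the reactant at its lowest located minimum, by 1.7 kcal/mol. For the other solvent, going from the gas phase to a conductor-like polarizable continuum model of toluene at B3LYP-D3(BJ)/def2-SVP, in electronic energy, moves the barrier, counted from the reactant at its lowest located minimum, by 1.0 kcal/mol: the two values count as about the same; likewise, going from the gas phase to the SMD (solvation model based on density) continuum model of toluene at B3LYP-D3(BJ)/def2-SVP, in electronic energy, moves the barrier, counted from the reactant at its lowest located minimum, by 0.9 kcal/mol: the two values count as about the same.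

The step has a reaction energy of -23.3 kcal/mol in electronic energy between the minima at the two ends of the path at B3LYP-D3(BJ)/def2-SVP in the gas phase. The step shows a reaction energy of -24.9 kcal/mol in electronic energy between the minima at the two ends of the path at ωB97M-V/def2-TZVP//B3LYP-D3(BJ)/def2-SVP in the gas phase.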